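What actually sits on the reacting atoms? The reaction as drawn is `COC[C@H:7]1[CH2:2][CH:9]=[N:6]1>>COC/[CH:7]=[N:6]\[CH:9]=[CH2:2]`. The left-hand structure holds a four-membered ring. Its members are C7, C2, C9 and N6. C7 carries one hydrogen and a methoxymethyl group, and it is the drawn stereocentre of the molecule; it is bonded to N6 and to C2. C2 is a bare methylene with two hydrogens and no substituent. C9 carries one hydrogen and is drawn with a double bond to N6. N6 has no substituent at all. The ether oxygen stands one methylene away from C7 and is bonded to none of the ring atoms.

The right-hand structure has no ring. A chain runs from C7 through N6 and C9 to C2, and C2 is now a terminal methylene. The methoxymethyl group is still on C7, and the stereocentre at C7 is gone. Compare the two drawings bond by bond, and trust nothing else yet. C2-C7 breaks. C2-C9 rises to a double bond. N6-C7 rises to a double bond. C9-N6 drops to a single bond. No bond forms between atoms that were unbonded on the left.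

The step drawn here, read from left to right, is a four-electron ring opening of a 1-azetine.

The drawings stop there, and every further claim needs a calculation behind it. By bond order is meant the Wiberg bond order in the IAO basis, by charge the IAO charge. The level is B3LYP-D3(BJ)/def2-SVP in the gas phase and the energies are given in electronic energy, unless something else is named; a barrier is counted from the minimum at the reactant end of the path.

So where on the path does the transition state stand? The transition state lies at 45% of the stretch of the path in which the bonds change. Is that position a matter of the bonds themselves, or only of the coordinate? Judged by how far the bond changes have come, the transition state is central. Is a resting place hiding somewhere along the way? The path runs in one stage. And what does the climb cost? The climb comes out as a 34.4 kcal/mol barrier in electronic energy above the minimum at the reactant end of the path at B3LYP-D3(BJ)/def2-SVP in the gas phase. Beside it stands a 37.2 kcal/mol barrier in electronic energy above the minimum at the reactant end of the path at ωB97M-V/def2-TZVP//B3LYP-D3(BJ)/def2-SVP in the gas phase.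

Now the one bond that breaks, between the methylene C2 and the substituted carbon C7. Where does it reach the middle of its change? C2-C7 is half changed at 48% of the stretch of the path in which the bonds change. What is left of C2-C7 at the middle of the stretch? At 50% of the stretch of the path in which the bonds change the electronic energy at B3LYP-D3(BJ)/def2-SVP in the gas phase is 33.9 kcal/mol above the minimum at the reactant end of the path, with C2-C7 at 2.19 Å (bond order 0.49). Stay with the same two atoms, C2 and C7. Does any bond order survive between them at the close of the stretch? At 100% of that stretch the energy is 10.8 kcal/mol, with C2-C7 at 2.58 Å (bond order 0.11). The point at 100% of that stretch is not the path's end: its energy stands 16.1 kcal/mol above the minimum at the product end of the path. The calculation finds a reaction energy in electronic energy between the minima at the two ends of the path at B3LYP-D3(BJ)/def2-SVP in the gas phase that comes to -5.3 kcal/mol.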